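`C[N:2]([SiH3:4])[C:1](c1ccc([N+](=O)[O-])cc1)=[O:9]>>C/[N:2]=[C:1](\c1ccc([N+](=O)[O-])cc1)[O:9][SiH3:4]`

`C[N:2]([SiH3:4])[CH:1]=[O:9]>>C/[N:2]=[CH:1]/[O:9][SiH3:4]`

Each of the two reactions drawn here, read from left to right, is a 1,3-shift of a silyl group from nitrogen to oxygen.

The single change between the two structures is the group on C1: a 4-nitrophenyl group in the 4-nitrophenyl member, a hydrogen atom in the hydrogen member. In the 4-nitrophenyl group, a benzene ring is bonded to C1 through one ring carbon, and the nitro group stands on the ring carbon opposite that one. Each reactant is an amide: C1 carries a double bond to O9 and a single bond to N2, and N2 bears a methyl group and the silyl group, whose silicon atom is Si4 and which has three hydrogens. In both members the same bonds change. Si4-O9 forms and Si4-N2 breaks. N2-C1 rises to a double bond, and C1-O9 drops to a single bond. The varied group sits directly on C1, an atom that keeps its three neighbours while its bonds to N2 and O9 change. N2 and O9, the atoms that hold the silyl group at the two ends of the reaction, are each bonded to C1. Each product is a silyl imidate: N2 carries the methyl group and a double bond to C1, and O9 joins C1 to Si4.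

No structure is optimised anew for either level: the geometries are those of B3LYP-D3(BJ)/def2-SVP; a barrier means, for both members, the height above the reactant at its lowest located minimum; a gap is called only where it is larger than 1.0 kcal/mol; the barriers are told in electronic energy, in the gas phase. The 4-nitrophenyl member comes to a barrier of 11.8 kcal/mol at M06-2X/def2-TZVP, the hydrogen member to one of 15.4 kcal/mol; the gap is 3.6 kcal/mol, and the lower barrier is the 4-nitrophenyl member's. At ωB97M-V/def2-TZVP one finds a barrier of 10.9 kcal/mol for the 4-nitrophenyl member and of 13.9 kcal/mol for the hydrogen member; the gap is 3.0 kcal/mol, and the lower barrier is the 4-nitrophenyl member's. From M06-2X/def2-TZVP to ωB97M-V/def2-TZVP the 4-nitrophenyl member's barrier moves by -0.9 kcal/mol and the hydrogen member's by -1.5 kcal/mol; the gap between the two, counted as the hydrogen member's barrier less the 4-nitrophenyl member's, changes from +3.6 kcal/mol to +3.0 kcal/mol, by 0.6 kcal/mol. Over 244 counted pairs, made of 171 reactions of this class, a single barrier moves by a median of 1.3 kcal/mol, the gap of a pair by a median of 0.3 kcal/mol, signs left aside; eight of ten gaps keep within 0.7 kcal/mol; where the gap is called at M06-2X/def2-TZVP, in 154 pairs, the order holds at ωB97M-V/def2-TZVP in 135, turns in none and is too close to call in 19; this pair is one of those counted. Turning to a further pair of the class, take the gap at M06-2X/def2-TZVP as the estimate of the gap at ωB97M-V/def2-TZVP, usually to within 0.7 kcal/mol; the barriers themselves move at least twice as far: 1.3 kcal/mol in the median against 0.3 kcal/mol; what is counted is how the change of level carries through a pair, not the error of either level. This pair's own move of the gap, 0.6 kcal/mol, lies within the 0.7 kcal/mol of eight in ten; the order of the two holds, with the 4-nitrophenyl member the lower at M06-2X/def2-TZVP as at ωB97M-V/def2-TZVP.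

How often such an estimate holds was counted on some computed cases of the class; for further cases it may hold less often.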